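Student: What happens, bond by bond, when these two molecules react, and where along the way does the transition state lie?

Tutor: Let us read the drawing atom by atom: `C/[N:7]=[N+:3](\C)[N-:2]C1CC1.FC(F)(F)[C:9]#[CH:8]>>C[N:7]1[N:3](C)[N:2](C2CC2)[C:9](C(F)(F)F)=[CH:8]1`. The left-hand molecule holds a chain of three nitrogens. N7 carries a methyl group and is drawn double-bonded to N3. N3 carries a second methyl group and the formal positive charge. N2 carries the formal negative charge and the cyclopropyl group, and it is joined to N3 by a single bond. In the other molecule, C8 and C9 are the two ends of a triple bond: C8 bears a hydrogen, and C9 bears the trifluoromethyl group.

The step drawn here, read from left to right, is a 1,3-dipolar cycloaddition of an azimine to an alkyne.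

Now compare the two sides of the drawing. Two new bonds form, N7-C8 and N2-C9, so each end of the nitrogen chain is joined to one alkyne carbon. N3 stays in the middle of the chain and gains no new bond to carbon. N7-N3 drops to a single bond, and C8-C9 is drawn double on the right. The formal charges are gone from the drawn product, which holds a five-membered ring. The methyl groups stay on N7 and N3, the cyclopropyl group stays on N2, and the trifluoromethyl group stays on C9, with the hydrogen still on C8.

The drawing leaves the path between the two sides open, so we follow it with numbers, and two conventions come in here. Unless something else is named, an energy here is an electronic energy at B3LYP-D3(BJ)/def2-SVP in the gas phase, and a barrier is counted from the complex of the two partners. Also, by bond order is meant the Wiberg bond order in the IAO basis, by charge the IAO charge.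

Look at the atoms that meet, N7 with C8 and N2 with C9. At 24% of the stretch of the path in which the bonds change the electronic energy at B3LYP-D3(BJ)/def2-SVP in the gas phase is 7.3 kcal/mol above the complex of the two partners, with N7-C8 at 2.32 Å (bond order 0.17), N2-C9 at 2.49 Å (0.12).

Where does the transition state lie? The transition state comes at 41% of the stretch of the path in which the bonds change, and judged by how far the bond changes have come, the transition state is early.

How high does it stand? The calculation gives a barrier of 8.9 kcal/mol in electronic energy above the complex of the two partners at B3LYP-D3(BJ)/def2-SVP in the gas phase. Beside it stands a barrier of 11.7 kcal/mol in electronic energy above the complex of the two partners at ωB97M-V/def2-TZVP//B3LYP-D3(BJ)/def2-SVP in the gas phase.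

In how many stages does the path run? The path runs in one stage.

Return once more to N7-C8 and N2-C9, the two new bonds. At 100% of the stretch of the path in which the bonds change the electronic energy at B3LYP-D3(BJ)/def2-SVP in the gas phase is 36.0 kcal/mol below the complex of the two partners, with N7-C8 at 1.41 Å (bond order 1.12), N2-C9 at 1.60 Å (0.93). At 100% of that stretch the path is not yet at its end: the energy there lies 17.9 kcal/mol above the minimum at the product end of the path. For the whole step, the calculation arrives at a -53.9 kcal/mol reaction energy in electronic energy between the minima at the two ends of the path at B3LYP-D3(BJ)/def2-SVP in the gas phase.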